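`Fc1cn[c:9]([CH:1]2[CH2:3][CH2:6][N:2]([C:7](CCC(F)(F)F)=[O:4])[CH2:5][CH2:8]2)c(F)c1`

Start at the far end of the acyl chain, at the trifluoromethyl group. A short run of methylene carbons leads to the carbonyl carbon C7, which bears O4 and is bonded to N2. N2 belongs to the ring C6-C3-C1-C8-C5-N2, the moving part, and the walk ends at C1, which is bonded through C9 to a difluoropyridine ring. No bond forms or breaks: this is a piperidine ring leaving its chair. C9 on C1 is equatorial in the starting chair. The neural network potential OrbMol v2 gave the energies and structures.

The forecaster began from the plain cyclohexane picture, with a crest well above the chair and a twist-boat part of the way up. It reasoned that N2 was held almost flat by delocalisation of its lone pair into the C7 carbonyl, which softened the torsions around that atom and left less strain to build at that end of the ring. On that account it took a little off both the crest and the twist-boat. It kept the amide plane conjugated throughout, found no substituent on C5 or C6 and thus no strain for the twist to relieve, and let the trifluorobutanoyl chain lie away from the ring with little effect. The fluoropyridine on C1, it judged, could stay pseudo-equatorial in the twist-boat and escape any large axial penalty, although its fluorine and ring nitrogen had to readjust against the hydrogens on C3 and C8 at a small added cost. It thought long-range attraction between the aryl ring and the amide unlikely in this geometry, allowing only a small shift of the dipoles. It therefore committed to a barrier a little below the cyclohexane value and an endpoint a little below the cyclohexane twist-boat.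

A chair lies at the start and a twist-boat at the end. How much does leaving the chair cost? Barriers count from the starting form, as gas-phase electronic energy. The ring makes a climb of 7.0 kcal/mol to the saddle point. The path was followed from one initial conformer. The forecast of 9.8 kcal/mol for the barrier came out 2.8 kcal/mol too high. The step ends 4.3 kcal/mol above its start. The twist-boat sits behind a barrier of 2.7 kcal/mol for the way back. On end minus start the forecaster said 4.6 kcal/mol, which is 0.3 kcal/mol too high. The potential was built to copy ωB97M-V/def2-TZVPD. The total pucker of the ring moves from 0.57 Å through 0.62 Å at the top to 0.76 Å. What happens at N2 along the path? The angle sum at N2 reads 360° at the top, against about 360° in the chair and about 360° in the twist-boat. The twist about C7-N2 (zero when flat) measures about 0° at the top. This is the first leg of a ring inversion; the way on to the other chair was not computed.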